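A: In `O=C(Nc1c2cc(C)ccc2sn1)[C@@H](N(C)[C:8]([O:9][C:5]([CH3:7])(C)C)=[O:2])C>>N(c1nsc2c1cc(cc2)C)C(=O)[C@H](C)N(C)[C:8](=[O:9])[OH:2].C[C:5](=[CH2:7])C`, how high is the barrier for O2 to take H7 from C7?

B: Place the step for me.

A: The drawing shows a loss of isobutene from a tert-butyl carbamate.

B: Which bonds change as drawn?

A: O2-H7 forms, and O9-C5 and C7-H7 break. C8-O2 turns into a single bond, C8-O9 becomes a double bond and C5-C7 rises to a double bond.

B: What sits on those atoms?

A: C8 carries O2, O9 and a nitrogen that bears a methyl group. C5 carries C7 and two further methyl groups. C7 is a methyl carbon, and H7 is one of its three hydrogens.

B: What are the two breaking bonds like in the reactant?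

A: The calculation returns O9-C5 at 1.47 Å at the path's reactant end and C7-H7 at 1.09 Å at the path's reactant end.

B: At the transition state, does H7 sit nearer C7 or O2, and how far apart are O9 and C5?

A: The saddle point shows lengths of 1.43 Å for O2-H7 and 2.25 Å for O9-C5 and 1.24 Å for C7-H7 at the saddle point.

B: And the new bond in the product?

A: There the computed structure shows an O2-H7 length of 0.98 Å at the end of the path.

B: How much bonding remains or has appeared at the transition state?

A: Here GFN2-xTB yielded the bond orders, of Wiberg's kind. The three bonds drawn as forming or breaking carry an O2-H7 bond order of 0.26 at the saddle, an O9-C5 bond order of 0.17 and a C7-H7 bond order of 0.56.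

B: And the two carbon-oxygen bonds on C8?

A: Those two have a C8-O2 bond order of 1.29 and a C8-O9 bond order of 1.45.

B: What about the carbon pair of the new alkene?

A: That pair has a C5-C7 bond order of 1.36.

B: Now the energies: how high is it?

A: For the energies, the measure is gas-phase free energy (1 atm, 298 K, low modes after Grimme), from the path's first minimum. Both geometries and energies were computed with OrbMol v2, which is a neural network potential. The potential mimics ωB97M-V with def2-TZVPD. Each electronic energy includes a correction from a small network trained on similar steps at the potential's target DFT level. This step carries a 35.4 kcal/mol barrier. One starting conformer lies behind the barrier.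

B: And the balance of the step?

A: That is a 9.7 kcal/mol reaction energy, from start to end of the path, the products staying together as one complex. Not drawn is a hydrogen bond at all three points, from a hydrogen on nitrogen to O2. The thermal terms come from the uncorrected potential.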